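`C[Si](C)(C)O[C:7]1=[CH:4][CH2:2][N:8]=[N:6][C@H:5]1C`

The bonds at stake are C5-N6 and C2-N8, and both have to break in the step as drawn: `C[Si](C)(C)O[C:7]1=[CH:4][CH2:2][N:8]=[N:6][C@H:5]1C>>C[Si](C)(C)O/[C:7](=[CH:5]\C)[CH:4]=[CH2:2].[N:6]#[N:8]`. Nothing beyond the drawing counts yet, so read it atom by atom. The reactant, `C[C@@H:5]1[N:6]=[N:8][CH2:2][CH:4]=[C:7]1O[Si](C)(C)C`, is a six-membered ring with two neighbouring nitrogen atoms. Go round it: C7, C4, C2, N8, N6, C5 and back to C7. C7 carries the oxygen with its trimethylsilyl group, and C7 and C4 share the ring's carbon-carbon double bond. N6 and N8 share a nitrogen-nitrogen double bond. C2 is a methylene carbon, whereas C5 carries a methyl group and one hydrogen, so the two carbons holding on to nitrogen are different atoms in different surroundings. Take C5-N6 and C2-N8 away and N6 and N8 leave as dinitrogen, `N#N`. The carbon chain stays behind as `[CH2:2]=[CH:4]/[C:7](=[CH:5]/C)O[Si](C)(C)C`. Check that drawing bond by bond: C5-C7 rises to a double bond, C4-C2 rises to a double bond, and C7-C4 drops to a single bond. The oxygen with its silyl group stays on C7, and the methyl group stays on C5.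

The step drawn here, read from left to right, is a retro-Diels-Alder loss of dinitrogen from a 3,6-dihydropyridazine to a diene. A name is only a name, and a sceptic wants the path itself. What follows is electronic energy at B3LYP-D3(BJ)/def2-SVP in the gas phase wherever nothing else is named, with each barrier counted from the minimum at the reactant end of the path. Bond orders are Wiberg bond orders in the IAO basis.

Where do C5-N6 and C2-N8 stand at a point close to the reactant? At 3% of the stretch of the path in which the bonds change the electronic energy at B3LYP-D3(BJ)/def2-SVP in the gas phase is 3.0 kcal/mol above the minimum at the reactant end of the path, with C5-N6 at 1.62 Å (bond order 0.85), C2-N8 at 1.56 Å (0.90). Where, then, does the transition state lie? The transition state comes at 27% of the stretch of the path in which the bonds change. And what share of their change in bond order have the two breaking bonds made there? The two breaking bonds have made 38% of their change in bond order at the transition state, on average: by that measure (under 40% early, over 60% late) it is early; where it lies on the way, in per cent of the stretch, is another measure. How high is the crossing? The calculation finds a barrier in electronic energy above the minimum at the reactant end of the path at B3LYP-D3(BJ)/def2-SVP in the gas phase that comes to 9.2 kcal/mol. Beside it stands a barrier in electronic energy above the minimum at the reactant end of the path at ωB97M-V/def2-TZVP//B3LYP-D3(BJ)/def2-SVP in the gas phase that comes to 12.6 kcal/mol. The path has a single stage.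

What remains of C5-N6 and C2-N8 beyond the transition state? At 73% of the stretch of the path in which the bonds change the electronic energy at B3LYP-D3(BJ)/def2-SVP in the gas phase is 12.7 kcal/mol below the minimum at the reactant end of the path, with C5-N6 at 2.31 Å (bond order 0.11), C2-N8 at 2.32 Å (0.11). At 73% of that stretch the path is not yet at its end: the energy there lies 19.3 kcal/mol above the minimum at the product end of the path. Overall the step shows a -32.0 kcal/mol reaction energy in electronic energy between the minima at the two ends of the path at B3LYP-D3(BJ)/def2-SVP in the gas phase.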